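The azide `COC(=O)C[N:8]=[N+:5]=[N-:1]` carries on N8 a methylene group bearing a methyl ester, while N1, the terminal nitrogen, has no substituent and N5 stands between them. The alkene `C/[CH:2]=[CH:4]/[N+](=O)[O-]` has a methyl group on C2 and a nitro group on C4, each carbon also holding one hydrogen, and the two groups lie trans across the double bond as drawn. The reaction as drawn for one of the two ways of joining them is `COC(=O)C[N:8]=[N+:5]=[N-:1].C/[CH:2]=[CH:4]/[N+](=O)[O-]>>COC(=O)C[N:8]1[N:5]=[N:1][C@@H:2](C)[C@@H:4]1[N+](=O)[O-]`.

Both ways build a five-membered ring from N8, N5, N1, C2 and C4, and they differ in how the ends are paired. On the path named nitro-bearing carbon at substituted nitrogen, N8-C4 forms and N1-C2 forms, giving `COC(=O)C[N:8]1[N:5]=[N:1][C@@H:2](C)[C@@H:4]1[N+](=O)[O-]`. On the path named nitro-bearing carbon at terminal nitrogen, N8-C2 forms and N1-C4 forms, giving `COC(=O)C[N:8]1[N:5]=[N:1][C@H:4]([N+](=O)[O-])[C@H:2]1C`. In either product the bond between C2 and C4 is a single bond, and so is the bond between N8 and N5.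

The forecaster mistook N1 for the nucleophilic end, which in an azide is the substituted nitrogen, N8. It reasoned that C2 would be the electrophilic end of the alkene. The forecaster argued that the best match would therefore pair N1 with C2 and N8 with C4. The forecaster thought that the methyl-bearing C2 would sit best beside the unsubstituted terminal nitrogen, and that the other pairing would press N8 against that carbon. The forecaster expected that the nitro-bearing carbon at substituted nitrogen path would have the lower barrier, and it guessed how wide the gap between the two barriers would be.

Unless something else is named, barriers are counted from the separated molecules and given in electronic energy, in the gas phase, at ωB97M-V/def2-TZVP//B3LYP-D3(BJ)/def2-SVP. As for the fork itself, the blind forecast that the nitro-bearing carbon at substituted nitrogen path would have the lower barrier does not hold: the barrier in electronic energy above the separated molecules at ωB97M-V/def2-TZVP//B3LYP-D3(BJ)/def2-SVP in the gas phase on the nitro-bearing carbon at substituted nitrogen path, 18.1 kcal/mol, is higher than that on the nitro-bearing carbon at terminal nitrogen path, 14.7 kcal/mol. The blind forecast of 4.0 kcal/mol for the gap by which the nitro-bearing carbon at substituted nitrogen path would lie below the other, both barriers taken in electronic energy above the separated molecules at ωB97M-V/def2-TZVP//B3LYP-D3(BJ)/def2-SVP in the gas phase, came out 7.4 kcal/mol too large.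

Set side by side in the calculation, the barrier in electronic energy above the separated molecules at ωB97M-V/def2-TZVP//B3LYP-D3(BJ)/def2-SVP in the gas phase of the nitro-bearing carbon at terminal nitrogen path lies 3.4 kcal/mol below that of the nitro-bearing carbon at substituted nitrogen path. The nitro-bearing carbon at terminal nitrogen path is favoured over the nitro-bearing carbon at substituted nitrogen path, of the paths computed.

What do the two saddle points look like? In each, the reacting atoms form a ring of five atoms. For the question of how far each new bond has come, the bond orders are of Wiberg's kind, in the IAO basis, at B3LYP-D3(BJ)/def2-SVP. The transition state is early in both paths.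

Take the structure with the nitro-bearing carbon at the substituted nitrogen. There, N1-C2 at the transition state of the nitro-bearing carbon at substituted nitrogen path, 2.01 Å, is shorter than N8-C4, 2.11 Å. N8-C4 has made 34% of its change in bond order at the transition state of the nitro-bearing carbon at substituted nitrogen path, and N1-C2 has made 45% of its change in bond order.

The same two questions can be put to the structure with the nitro-bearing carbon at the terminal nitrogen. Here, N8-C2 at the transition state of the nitro-bearing carbon at terminal nitrogen path, 2.02 Å, is shorter than N1-C4, 2.24 Å. N8-C2 has made 42% of its change in bond order at the transition state of the nitro-bearing carbon at terminal nitrogen path, and N1-C4 has made 30% of its change in bond order.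

Beside these structures stands one further pair of barriers: the barrier in electronic energy above the separated molecules at B3LYP-D3(BJ)/def2-SVP in the gas phase on the nitro-bearing carbon at terminal nitrogen path, 8.1 kcal/mol, is lower than that on the nitro-bearing carbon at substituted nitrogen path, 11.0 kcal/mol.

At the far end of the two paths lie the ring products, for which the reaction energy in electronic energy between the separate, relaxed molecules of the two sides at ωB97M-V/def2-TZVP//B3LYP-D3(BJ)/def2-SVP in the gas phase on the nitro-bearing carbon at substituted nitrogen path, -34.9 kcal/mol, is lower than that on the nitro-bearing carbon at terminal nitrogen path, -29.8 kcal/mol.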